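`Fc1ccccc1[C:1]#[N+:3][S-:7].C[CH:5]=[CH2:8]`

Start with what the drawings show. The nitrile sulfide `Fc1ccccc1[C:1]#[N+:3][S-:7]` has C1 and S7 as its two ends: C1 bears the fluorophenyl ring and S7 stands on N3 as the terminal atom. The alkene has C5 and C8: C8 is a bare methylene end, and C5 carries the group that varies, a methyl group in `[CH2:8]=[CH:5]C` and a methylthio group in `[CH2:8]=[CH:5]SC`. C1-C8 and S7-C5 form, C8-C5 drops to a single bond, and C1-N3 drops from a triple to a double bond. The changed group stands on C5, an atom that gains a bond, and next to C8, which gains the other. The product is a five-membered ring in each case, `C[C@@H]1CC(c2ccccc2F)=NS1` for the methyl member and `CS[C@@H]1CC(c2ccccc2F)=NS1` for the methylthio member.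

What should such a change do to the barrier? The forecaster expected a transition state with a deficit of electron density on C5. It reasoned that the sulfur lone pair of the methylthio group would support that deficit, while a methyl group would give only weak help. The forecaster concluded that the methylthio member would have the lower barrier, and it guessed a size for the gap.

Energies are given in electronic energy at ωB97M-V/def2-TZVP//B3LYP-D3(BJ)/def2-SVP in the gas phase, unless something else is named, and a barrier is counted from the separated molecules. The direction comes first. The blind forecast that the methylthio member would have the lower barrier does not hold: the barrier in electronic energy above the separated molecules at ωB97M-V/def2-TZVP//B3LYP-D3(BJ)/def2-SVP in the gas phase for the methylthio member, 10.8 kcal/mol, is higher than that for the methyl member, 9.6 kcal/mol. Then the size. The blind forecast of 2.5 kcal/mol for the gap by which the methylthio member would lie below the other, both barriers taken in electronic energy above the separated molecules at ωB97M-V/def2-TZVP//B3LYP-D3(BJ)/def2-SVP in the gas phase, came out 3.7 kcal/mol too large. Member against member, the barrier in electronic energy above the separated molecules at ωB97M-V/def2-TZVP//B3LYP-D3(BJ)/def2-SVP in the gas phase of the methylthio member lies 1.2 kcal/mol above that of the methyl member.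

What has to be known next is how each transition state is built. The group that was changed sits on C5, and the bond forming there is S7-C5. What distance does it have in each optimised structure? In the calculation, S7-C5 at the transition state of the methylthio member, 2.97 Å, is longer than that bond at the transition state of the methyl member, 2.78 Å. The neighbouring carbon C8 carries the other forming bond, and the same question applies to it. C1-C8 at the transition state of the methyl member, 2.24 Å, is longer than that bond at the transition state of the methylthio member, 2.16 Å.

Distances leave open how far the bonds have come. By bond order is meant the Wiberg bond order in the IAO basis, at B3LYP-D3(BJ)/def2-SVP. On that measure, the mean share of their change in bond order that the two forming bonds have made at the transition state of the methyl member, 27%, and that at the transition state of the methylthio member, 27%, are about the same. How evenly do the two bonds change? The synchronicity at the transition state of the methylthio member, 0.76, is smaller than that at the transition state of the methyl member, 0.92. Where do these structures stand on the path? The transition state is early in both members.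

And where does each reaction end? The reaction energy in electronic energy between the separate, relaxed molecules of the two sides at ωB97M-V/def2-TZVP//B3LYP-D3(BJ)/def2-SVP in the gas phase for the methyl member, -53.3 kcal/mol, is lower than that for the methylthio member, -52.2 kcal/mol. Energies from the method of the geometries remain to be checked. The barrier in electronic energy above the separated molecules at B3LYP-D3(BJ)/def2-SVP in the gas phase for the methyl member, 5.4 kcal/mol, and that for the methylthio member, 4.5 kcal/mol, are about the same.

Does the barrier go along with the S7-C5 distance at the transition state?

In this pair the lower barrier in electronic energy above the separated molecules at ωB97M-V/def2-TZVP//B3LYP-D3(BJ)/def2-SVP in the gas phase goes with the shorter S7-C5 distance at the transition state.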